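In `Cl[C:7]#[N+:5][O-:4].COC(=O)[C:2](CO)=[CH2:3]>>COC(=O)[C@@:2]1(CO)[C:7](Cl)=[N:5][O:4][CH2:3]1`, chlorine sits on C7 of the nitrile oxide, joined by a triple bond to N5, which carries O4, while C2 of the alkene holds a methyl ester group and a hydroxymethyl group and C3 is an unsubstituted methylene end. N5 bears a formal positive charge and O4 a formal negative charge. C2 and C3 are joined by a double bond, and C2 has no hydrogen on it. The product as drawn shows which end meets which: C7 is bonded to C2, the carbon with the two substituents, and O4 is bonded to C3, the methylene end. Two bonds therefore form, C7-C2 and O4-C3, and they close a ring of five atoms: C2, C7, N5, O4 and C3. C2-C3 drops to a single bond, and C7-N5 goes from a triple to a double bond. The formal charges on N5 and O4 are gone in the product, and O4 remains attached to N5 as a ring member. Chlorine remains on C7, which is now a ring carbon with a double bond to N5. C2 is a ring carbon with four carbon neighbours: C3, C7, the ester carbon and the hydroxymethyl carbon. It is a stereocentre in the product as drawn. No bond to the ester group or to the hydroxymethyl group is among those that change. The step passes through one saddle point, at which the reacting atoms form a ring of five atoms. How high is the barrier of this ring closure? Energies are electronic, at B3LYP-D3(BJ)/def2-SVP; the barrier is counted from the complex of the two partners; each number in a solvent rests on single points at the gas-phase geometries and is set against the gas phase; 0.5 kcal/mol or less counts as about the same. The calculation finds a barrier of 9.6 kcal/mol in the gas phase for this ring closure. Acetonitrile raises the barrier by 0.9 kcal/mol in the conductor-like model and raises it by 0.4 kcal/mol in SMD: the second counts as about the same as in the gas phase. Toluene raises the barrier by 0.5 kcal/mol in the conductor-like model and raises it by 0.4 kcal/mol in SMD: both count as about the same as in the gas phase. Between the two solvents in the conductor-like model the barrier differs by 0.4 kcal/mol, which counts as about the same. The charges are IAO charges. The labelled atoms are C7, N5 and O4 of the nitrile oxide and C2 and C3 of the alkene: at them C7-C2 and O4-C3 form, C7-N5 goes from a triple to a double bond, and C2-C3 drops to a single bond. Signs aside, the labelled atoms bear 0.23 e less charge at the transition state than at the reactant end of the path. In every 100 steps computed alike whose labelled atoms bear over 0.10 e less charge, signs aside, at the transition state, acetonitrile in the conductor-like model lowers the barrier in 30, raises it in 35 and leaves it about the same in 35: this step belongs to the 35 with the higher barrier; in SMD acetonitrile leaves this step's barrier about the same.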